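The bonds to break in `[H]/N=[C:8]1\[C:5](=O)[CH2:7][CH2:2]1>>O=[C:5]=[CH2:7].N=[C:8]=[CH2:2]` are C7-C2 and C5-C8, and the bonds that rise to double bonds are C7-C5 and C2-C8. Sorted by what happens to the bonds, this step stands with steps that start from one molecule, from two public data sets, recomputed alike, in which likewise two carbon-carbon bonds break and two carbon-carbon single bonds become double bonds. In the steps of one class the same bonds change and the same ones share an atom; the members have at most 10 non-hydrogen atoms. The reactant is a four-membered carbocycle whose ring runs from C8 through C5, C7 and C2 and back to C8. C5 is a ketone carbon bearing a doubly bonded oxygen. Its ring neighbour C8 is an imine carbon bearing a doubly bonded nitrogen, and that nitrogen carries one hydrogen. C7 and C2 are methylene carbons with two hydrogens each; C7 is bonded to the ketone carbon C5, and C2 to the imine carbon C8. The two bonds that break lie opposite each other in the ring: one joins the two methylene carbons, the other the two carbons that carry the heteroatoms. At the saddle point the reacting atoms C5, C7, C2 and C8 form a ring of four atoms. The products are two open-chain molecules, a ketene in which C5 bears the oxygen and a ketenimine in which C8 bears the nitrogen with its hydrogen; each has a methylene end and a central carbon with two cumulated double bonds. Barriers from the minimum at the reactant end of the path, in electronic energy, in the gas phase, on geometries optimised at B3LYP-D3(BJ)/def2-SVP. This step's barrier reads 67.0 kcal/mol at M06-2X/def2-TZVP and 68.9 kcal/mol at ωB97M-V/def2-TZVP, a move by +1.9 kcal/mol. Its class, 67 steps computed alike, has a median of +2.1 kcal/mol for that change, with eight of ten from -0.6 kcal/mol to +3.0 kcal/mol: this step lies inside that span. The class moves by +2.1 kcal/mol in the median, by less than its allowance; on a single step the median may help or not; what carries over to a next step computed alike is the barrier at M06-2X/def2-TZVP plus the class's median, with an allowance of 2.7 kcal/mol, as an estimate of the barrier at ωB97M-V/def2-TZVP: the sum lay that near in eight of ten or more of the steps counted. 1.9 kcal/mol is this step's miss with nothing added, 0.2 kcal/mol its miss with the median added (67.0 kcal/mol gives 69.1 kcal/mol, against 68.9 kcal/mol at ωB97M-V/def2-TZVP); the second is within the allowance. This step is one of the 67 steps counted.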